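`c1ccc(CC[C:5]#[CH:2])cc1.Cl[B:9](Cl)[Cl:4]`

C5-B9, C2-Cl4 and B9-Cl4: which of these bonds are made and which is broken in `c1ccc(CC[C:5]#[CH:2])cc1.Cl[B:9](Cl)[Cl:4]>>Cl[B:9](Cl)/[C:5](CCc1ccccc1)=[CH:2]\[Cl:4]`? The step drawn here, read from left to right, is a haloboration of an alkyne, boron and the halogen adding to one side over four centres.

What does each molecule bring to the step? The alkyne `[CH:2]#[C:5]CCc1ccccc1` is terminal: C2 carries one hydrogen and is triply bonded to C5, and C5 carries a chain of two methylene groups that ends in a phenyl ring. The partner `Cl[B:9](Cl)[Cl:4]` is boron trichloride: B9 bears three chlorine atoms, and Cl4 is one of them.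

Which bonds change at these atoms? C5-B9 forms at the internal alkyne carbon, and C2-Cl4 forms at the terminal one. B9-Cl4 breaks, so Cl4 passes from boron to carbon. C5-C2 drops to a double bond.

What is new in the product? In `[Cl:4]/[CH:2]=[C:5](/CCc1ccccc1)[B:9](Cl)Cl`, C5 bears the dichloroboryl group beside its chain, and C2 bears Cl4 beside its hydrogen. B9 and Cl4 stand cis across the new double bond.

Geometries from B3LYP-D3(BJ)/def2-SVP; on them electronic energies in the gas phase, barriers from the separated molecules. From B3LYP-D3(BJ)/def2-SVP to ωB97M-V/def2-TZVP this step's barrier goes from 10.2 kcal/mol to 14.4 kcal/mol: by +4.2 kcal/mol. The class's own record, 53 steps computed alike: a median move of +4.2 kcal/mol, eight of ten from +2.6 kcal/mol to +4.9 kcal/mol: this step lies inside that span. The barrier at ωB97M-V/def2-TZVP of a next step computed alike is estimated by its barrier at B3LYP-D3(BJ)/def2-SVP with the class's median added, give or take 1.6 kcal/mol: in the class itself that held for eight of ten or more of the steps. If nothing is added, this step's barrier at B3LYP-D3(BJ)/def2-SVP is 4.2 kcal/mol off the one at ωB97M-V/def2-TZVP; adding the median gives 14.4 kcal/mol and leaves 0.0 kcal/mol: within the allowance. The 53 steps counted include this step.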